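A: Here is the step: `CO[C:1]1=[C:7]([Si](C)(C)C)[CH2:5][C:8](=O)[O:3][CH2:9]1>>CO[C:1]([C:7]([Si](C)(C)C)=[CH2:5])=[CH2:9].O=[C:8]=[O:3]`. Two bonds have to break, C5-C8 and C9-O3, and as drawn no new bond between separate atoms is needed.

B: Then what happens to the atoms left behind?

A: The reactant has a six-membered ring, and its ester group is part of that ring. Once C5-C8 and C9-O3 are gone, the ring has opened and the pieces part. C7-C1 drops to a single bond. C5-C7 rises to a double bond, and so does C1-C9. O3-C8 rises to a double bond, and that carbon leaves as `O=C=O`. The methoxy group stays on C1, the trimethylsilyl group stays on C7, and the carbon skeleton remains as the diene `C=C(OC)C(=C)[Si](C)(C)C`.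

A: As drawn, from left to right, this step is a retro-hetero-Diels-Alder loss of carbon dioxide from a 3,6-dihydro-2-pyranone to a diene.

B: Good. How high is the saddle point? And when someone quotes "the barrier", does that stay one number as the kind of energy changes?

A: We need the convention straight away: unless something else is named, an energy here is an electronic energy at ωB97M-V/def2-TZVP on geometries from B3LYP-D3(BJ)/def2-SVP in the gas phase, and a barrier is counted from the reactant at its lowest located minimum.

A: On that footing the step has a barrier of 45.1 kcal/mol in electronic energy above the reactant at its lowest located minimum at ωB97M-V/def2-TZVP//B3LYP-D3(BJ)/def2-SVP in the gas phase.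

B: That is the bare electronic figure. Now bring in the zero-point term.

A: With that term the calculation arrives at a barrier of 43.1 kcal/mol in electronic energy with zero-point energy above the reactant at its lowest located minimum at ωB97M-V/def2-TZVP//B3LYP-D3(BJ)/def2-SVP in the gas phase. The same comparison can be made on the geometry level: going from electronic energy to electronic energy with zero-point energy at B3LYP-D3(BJ)/def2-SVP in the gas phase lowers the barrier, counted from the reactant at its lowest located minimum, by 2.0 kcal/mol.

B: Enthalpy next?

A: The step then shows a barrier of 42.9 kcal/mol in enthalpy above the reactant at its lowest located minimum at ωB97M-V/def2-TZVP//B3LYP-D3(BJ)/def2-SVP in the gas phase. Once more on the geometry level, going from electronic energy to enthalpy at B3LYP-D3(BJ)/def2-SVP in the gas phase lowers the barrier, counted from the reactant at its lowest located minimum, by 2.2 kcal/mol.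

B: And the free energy?

A: The harmonic treatment gives a barrier of 43.9 kcal/mol in free energy (harmonic, 1 atm) above the reactant at its lowest located minimum at ωB97M-V/def2-TZVP//B3LYP-D3(BJ)/def2-SVP in the gas phase. Its shift reads the same way: going from electronic energy to free energy (harmonic, 1 atm) at B3LYP-D3(BJ)/def2-SVP in the gas phase lowers the barrier, counted from the reactant at its lowest located minimum, by 1.2 kcal/mol.

B: What happens when the low modes are handled differently?

A: The saddle point then stands at a barrier of 43.6 kcal/mol in free energy (low modes after Grimme, 1 atm) above the reactant at its lowest located minimum at ωB97M-V/def2-TZVP//B3LYP-D3(BJ)/def2-SVP in the gas phase. For this treatment, going from electronic energy to free energy (low modes after Grimme, 1 atm) at B3LYP-D3(BJ)/def2-SVP in the gas phase lowers the barrier, counted from the reactant at its lowest located minimum, by 1.5 kcal/mol.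

B: That leaves the standard state. What does the term cover?

A: A standard state is the reference concentration at which every dissolved species is taken to stand when its free energy is quoted.

B: Then how does each free energy read on the molar scale?

A: The harmonic route ends at a barrier of 43.9 kcal/mol in free energy (harmonic, 1 M) above the reactant at its lowest located minimum at ωB97M-V/def2-TZVP//B3LYP-D3(BJ)/def2-SVP in the gas phase. The route with treated low modes ends at a barrier of 43.6 kcal/mol in free energy (low modes after Grimme, 1 M) above the reactant at its lowest located minimum at ωB97M-V/def2-TZVP//B3LYP-D3(BJ)/def2-SVP in the gas phase.

B: Where does the step lead, once the diene and the carbon dioxide have formed?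

A: The step carries a reaction energy in electronic energy between the minima at the two ends of the path at B3LYP-D3(BJ)/def2-SVP in the gas phase that comes to -5.8 kcal/mol. It also carries a reaction energy in electronic energy between the minima at the two ends of the path at ωB97M-V/def2-TZVP//B3LYP-D3(BJ)/def2-SVP in the gas phase that comes to -4.7 kcal/mol.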